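A: Which bonds have to be made and broken in `C[S@:2](=[O:1])[C@:9]1(c2ccco2)CCCC[CH2:3]1>>C[S:2][OH:1].c1coc([C:9]2=[CH:3]CCCC2)c1`?

B: H3-O1 forms, while H3-C3 and C9-S2 break. As drawn, from left to right, this step is a sulfoxide syn elimination. Let us take the two sides in turn. On the left stands one molecule, `C[S@](=O)C1(c2ccco2)CCCCC1`, built on a six-membered carbon ring. C9 is a ring carbon that bears no hydrogen: its four bonds go to S2, to C3, to a further ring methylene and to a furan ring, which it joins through the carbon next to the furan oxygen. S2 carries a methyl group and O1, drawn with a double bond. C3 is a ring methylene next to C9, and it carries H3 and one further hydrogen. S2 is drawn with a defined configuration; on the right, it no longer carries one. The right side has two molecules. One is `C[S:2][OH:1]`, in which S2 holds the methyl group and is drawn with a single bond to O1. H3 passes from C3 to O1. The other is `[CH:3]1=[C:9](c2ccco2)CCCC1`, a six-membered ring with the furan ring on C9. C3-C9 rises to a double bond, and C3 there carries one hydrogen.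

The geometries come from B3LYP-D3(BJ)/def2-SVP and stay the same at both levels; the energies are electronic, in the gas phase; each reaction energy is taken between the separate, relaxed molecules of the two sides. For this step the calculation gives a reaction energy of 9.8 kcal/mol at B3LYP-D3(BJ)/def2-SVP and of 14.0 kcal/mol at B3LYP-D3(BJ)/def2-TZVP, a shift of +4.2 kcal/mol. Over 87 counted steps of this class, the median shift is +5.3 kcal/mol, with eight of ten between +2.9 kcal/mol and +6.2 kcal/mol; this step is among those counted and lies inside that span. On a further step of the class, the class's rule gives that step's reaction energy at B3LYP-D3(BJ)/def2-TZVP as the one at B3LYP-D3(BJ)/def2-SVP plus 5.3 kcal/mol, with a margin of 2.4 kcal/mol, as far as that span reaches from the median; it is the shift's spread that the margin measures: how near either level comes to the true value is another matter. This step by the rule: 9.8 kcal/mol plus 5.3 kcal/mol comes to 15.1 kcal/mol; the value computed at B3LYP-D3(BJ)/def2-TZVP is 14.0 kcal/mol, a gap of 1.1 kcal/mol, inside the margin.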